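Two bonds have to be made in `[CH:8]#[N+:5][CH2-:4].CN(C)C(=O)[CH:6]=[C:2](C)C>>CN(C)C(=O)[C@H:6]1[CH:8]=[N:5][CH2:4][C:2]1(C)C`: C8-C6 and C4-C2. In `C[C:2](C)=[CH:6]C(=O)N(C)C`, C6 carries the dimethylamide group and C2 the two methyl groups, and the double bond C6-C2 drops to a single bond. In `[CH:8]#[N+:5][CH2-:4]`, C8 is the carbon end with one hydrogen, N5 is the central atom with the positive formal charge, and C4 is the methylene end with the negative formal charge. Thus C8 attaches to C6, and C4 attaches to C2. The product carries a five-membered ring. Its members run C6, C8, N5, C4, C2 and back to C6, with a double bond between C8 and N5.

As drawn, from left to right, this step is a 1,3-dipolar cycloaddition of a nitrile ylide to an alkene.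

How high is the barrier of this step? One and the same saddle point has several correct answers to that question. From which zero is the climb counted, and what becomes of the number when the energies of the same geometries come from other levels?

For what follows, the level is ωB97M-V/def2-TZVP//B3LYP-D3(BJ)/def2-SVP in the gas phase, the energies are given in electronic energy and a barrier is counted from the separated molecules, unless something else is named. The calculation assigns this step a barrier that comes to 7.8 kcal/mol above the separated molecules, in electronic energy at ωB97M-V/def2-TZVP//B3LYP-D3(BJ)/def2-SVP in the gas phase. The two molecules also form a complex at the reactant end of the path, and that minimum is a starting point of its own. From there the step has a barrier that comes to 14.8 kcal/mol above the complex of the two partners, in electronic energy at ωB97M-V/def2-TZVP//B3LYP-D3(BJ)/def2-SVP in the gas phase.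

How far apart do the two zeros lie at the level of the geometries? Counted from the complex of the two partners the barrier in electronic energy at B3LYP-D3(BJ)/def2-SVP in the gas phase is 8.5 kcal/mol higher than counted from the separated molecules. The depth of the complex is no sharp number here: in a double-zeta basis close partners borrow each other's basis functions, and that lowers both the complex and the transition state by a few kcal/mol against the separated molecules.

The geometries now stay fixed while the energies are worked out anew. On the geometries optimised at B3LYP-D3(BJ)/def2-SVP, the saddle point's and those of the minima on both sides, the barrier in electronic energy above the separated molecules in the gas phase comes to 5.0 kcal/mol at B3LYP-D3(BJ)/def2-SVP, 3.8 kcal/mol at B3LYP-D3(BJ)/6-31G(d), 5.3 kcal/mol at M06-2X/6-31G(d), 9.7 kcal/mol at ωB97X-D/def2-TZVP and 7.8 kcal/mol at ωB97M-V/def2-TZVP. Taken one at a time, in electronic energy in the gas phase, the change from B3LYP-D3(BJ)/def2-SVP to B3LYP-D3(BJ)/6-31G(d)//B3LYP-D3(BJ)/def2-SVP lowers the barrier, counted from the separated molecules, by 1.2 kcal/mol. Next, in electronic energy in the gas phase, the change from B3LYP-D3(BJ)/def2-SVP to M06-2X/6-31G(d)//B3LYP-D3(BJ)/def2-SVP moves the barrier, counted from the separated molecules, by 0.3 kcal/mol: the two values count as about the same. For the third comparison, in electronic energy in the gas phase, the change from B3LYP-D3(BJ)/def2-SVP to ωB97X-D/def2-TZVP//B3LYP-D3(BJ)/def2-SVP raises the barrier, counted from the separated molecules, by 4.7 kcal/mol.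

The last comparison concerns the medium. One solvent comes in two continuum models: the barrier, counted from the separated molecules, rises by 2.6 kcal/mol on the way from the gas phase into a conductor-like polarizable continuum model of acetonitrile, at B3LYP-D3(BJ)/def2-SVP, in electronic energy, and the barrier, counted from the separated molecules, rises by 2.7 kcal/mol on the way from the gas phase into the SMD (solvation model based on density) continuum model of acetonitrile, at B3LYP-D3(BJ)/def2-SVP, in electronic energy. For the second solvent, likewise in two models, the barrier, counted from the separated molecules, rises by 1.4 kcal/mol on the way from the gas phase into a conductor-like polarizable continuum model of toluene, at B3LYP-D3(BJ)/def2-SVP, in electronic energy, and the barrier, counted from the separated molecules, rises by 1.7 kcal/mol on the way from the gas phase into the SMD (solvation model based on density) continuum model of toluene, at B3LYP-D3(BJ)/def2-SVP, in electronic energy.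

Where does the step lead? The path shows a reaction energy that comes to -57.3 kcal/mol between the minima at the two ends of the path, in electronic energy at B3LYP-D3(BJ)/def2-SVP in the gas phase. The step has a reaction energy that comes to -66.2 kcal/mol between the minima at the two ends of the path, in electronic energy at ωB97M-V/def2-TZVP//B3LYP-D3(BJ)/def2-SVP in the gas phase.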